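Let us start with what is drawn: `O=c1o[c:8](C(F)(F)F)[cH:1][cH:4][cH:7]1.CS[C:5]#[CH:3]>>CS[C:5]1=[CH:3][C@@:8]2(C(F)(F)F)OC(=O)[C@@H:7]1[CH:4]=[CH:1]2`. The ring `O=c1[cH:7][cH:4][cH:1][c:8](C(F)(F)F)o1` is six-membered, with one ring oxygen and a ring carbonyl, and the four carbons C8, C1, C4 and C7 run from the oxygen round to the carbonyl. C8 carries the trifluoromethyl group, while C7 carries a hydrogen. The partner `[CH:3]#[C:5]SC` has a methylthio group on C5 and a hydrogen on C3. Two bonds form, C7-C5 and C8-C3. The second member, `O=c1[cH:7][cH:4][cH:1][c:8](-c2ccccc2)o1`, has a phenyl group on C8 and is otherwise the same. So the one change we have made sits right on a reacting atom: C8 takes on a new bond.

What would a forecaster make of this from the structures alone? The forecaster reasoned that the sulfur on C5 should push electron density into the triple bond and that the ring carbonyl should leave the ring electron-poor. The forecaster judged that the barrier would drop as the ring grew poorer in electrons. The forecaster thought the trifluoromethyl group would make C8 and the whole four-carbon stretch more electrophilic and would lose nothing by conjugation as C8 became tetrahedral. The forecaster reasoned that the phenyl group would stabilize the ring through conjugation and would sacrifice part of that as C8-C3 formed. The phenyl group was also expected to donate mildly against the polarization that the alkyne needed. The forecaster concluded that the trifluoromethyl member would have the lower barrier and estimated the gap between the two.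

We need a convention for the energies: the level is ωB97M-V/def2-TZVP//B3LYP-D3(BJ)/def2-SVP in the gas phase and the energies are given in electronic energy, unless something else is named; a barrier is counted from the separated molecules. The blind forecast that the trifluoromethyl member would have the lower barrier holds: the barrier in electronic energy above the separated molecules at ωB97M-V/def2-TZVP//B3LYP-D3(BJ)/def2-SVP in the gas phase for the trifluoromethyl member, 21.9 kcal/mol, is lower than that for the phenyl member, 23.5 kcal/mol. In the calculation, the barrier in electronic energy above the separated molecules at ωB97M-V/def2-TZVP//B3LYP-D3(BJ)/def2-SVP in the gas phase of the phenyl member lies 1.6 kcal/mol above that of the trifluoromethyl member. As to the size of that gap, the blind forecast of 3.0 kcal/mol for the gap by which the trifluoromethyl member would lie below the other, both barriers taken in electronic energy above the separated molecules at ωB97M-V/def2-TZVP//B3LYP-D3(BJ)/def2-SVP in the gas phase, came out 1.4 kcal/mol too large, which counts as a hit.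

Now the transition states, bond by bond. One word on how we gauge a bond: by bond order is meant the Wiberg bond order in the IAO basis, at B3LYP-D3(BJ)/def2-SVP. The group stands on C8. The next bond to ask about is C8-C3. C8-C3 at the transition state of the phenyl member, 2.14 Å, is longer than that bond at the transition state of the trifluoromethyl member, 1.89 Å. The other new bond is C7-C5. C7-C5 at the transition state of the phenyl member, 2.30 Å, is shorter than that bond at the transition state of the trifluoromethyl member, 2.98 Å. At the transition state of the trifluoromethyl member, C7-C5 is less advanced than C8-C3. Turning to the phenyl pair, C8-C3 at the transition state of the phenyl member, 2.14 Å, is shorter than C7-C5, 2.30 Å.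

How evenly do the two bonds change? The synchronicity at the transition state of the trifluoromethyl member, 0.41, is smaller than that at the transition state of the phenyl member, 0.88. And how much of their change have they made? The mean share of their change in bond order that the two forming bonds have made at the transition state of the trifluoromethyl member, 32%, and that at the transition state of the phenyl member, 35%, are about the same. The transition state is early in both members. Where does the step end? The reaction energy in electronic energy between the separate, relaxed molecules of the two sides at ωB97M-V/def2-TZVP//B3LYP-D3(BJ)/def2-SVP in the gas phase for the phenyl member, -36.6 kcal/mol, is higher than that for the trifluoromethyl member, -44.8 kcal/mol.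

Does the C7-C5 distance at the transition state go along with the barrier here?

In this pair the lower barrier in electronic energy above the separated molecules at ωB97M-V/def2-TZVP//B3LYP-D3(BJ)/def2-SVP in the gas phase goes with the longer C7-C5 distance at the transition state.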